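What does the step `C[CH:8]=[N+:9]=[N-:4].C/[CH:3]=[N:7]/c1ccc(Cl)cc1>>C[C@H:8]1[N:9]=[N:4][N:7](c2ccc(Cl)cc2)[C@@H:3]1C` do to its reacting atoms, and what barrier does it have?

A methyl group and a hydrogen sit on C8, the carbon end of the diazo unit; a methyl group and a hydrogen also sit on C3, the imine carbon, and N7 carries a para-chlorophenyl ring. The step drawn here, read from left to right, is a 1,3-dipolar cycloaddition of a diazo compound to an imine.

The diazo compound is `C[CH:8]=[N+:9]=[N-:4]`. In it C8 is doubly bonded to N9, N9 is doubly bonded to the terminal N4, and the drawing places a formal positive charge on N9 and a formal negative charge on N4. The imine is `C/[CH:3]=[N:7]/c1ccc(Cl)cc1`. In it C3 is doubly bonded to N7, and the chlorine of the aryl ring stands para to the ring carbon bonded to N7.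

The two ends of the diazo unit, C8 and N4, meet the two atoms of the imine double bond. C8 meets C3, and the C8-C3 bond forms. N4 meets N7, and the N4-N7 bond forms. The C8-N9 double bond drops to a single bond, and the C3-N7 double bond drops to a single bond. N9 and N4 are joined by a double bond in the drawings of both the diazo compound and the product.

The product is `C[C@@H:3]1[C@@H:8](C)[N:9]=[N:4][N:7]1c1ccc(Cl)cc1`, and its new ring has five atoms: C8, N9, N4, N7 and C3. C8 now bears its methyl group, its hydrogen, N9 and C3. C3 bears its methyl group, its hydrogen, N7 and C8. N7 bears the aryl ring, N4 and C3. The drawn product carries formal charges on none of these atoms, and C8 and C3 are stereocentres, each drawn with a defined configuration.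

Geometries from B3LYP-D3(BJ)/def2-SVP; on them electronic energies in the gas phase, barriers from the separated molecules. At B3LYP/def2-SVP this step's barrier is 19.9 kcal/mol, at B3LYP-D3(BJ)/def2-SVP 11.4 kcal/mol: a move by -8.5 kcal/mol. Over 54 steps of the class, computed alike, that change has a median of -8.5 kcal/mol; its middle eight tenths run from -10.2 kcal/mol to -6.6 kcal/mol: this step lies inside that span. Add the class's median to a barrier at B3LYP/def2-SVP: in eight of ten or more of these steps the sum lay within 1.9 kcal/mol of the barrier at B3LYP-D3(BJ)/def2-SVP; on a next step of the class allow for as much. On this step itself 19.9 kcal/mol with the median added gives 11.4 kcal/mol, 0.0 kcal/mol from the 11.4 kcal/mol at B3LYP-D3(BJ)/def2-SVP: within that allowance; without the median added the miss is 8.5 kcal/mol; this step is one of the 54 steps counted.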